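Notes to self on one step, structures first: `Clc1ccc([C:3]#[N+:4][S-:6])cc1.N#CC[CH:8]=[CH2:9]>>N#CC[C@H:8]1[C:3](c2ccc(Cl)cc2)=[N:4][S:6][CH2:9]1`.

The first thing the forecaster thought was that the aryl nitrile sulfide would be a highly reactive three-atom dipole. It pictured the terminal double bond of the other molecule as the two-atom partner.

The step drawn here, read from left to right, is a 1,3-dipolar cycloaddition of a nitrile sulfide to an alkene.

Partner A is `[S-:6][N+:4]#[C:3]c1ccc(Cl)cc1`, which bears C3, N4 and S6, and partner B is `[CH2:9]=[CH:8]CC#N`, which bears C8 and C9.

Reading the drawing: partner A is a chain of C3, N4 and S6 on a para-chlorophenyl ring, with a formal plus on N4 and a formal minus on S6. In partner B, C9 is a methylene end and C8 carries the cyanomethyl group. Two bonds form, C3-C8 and S6-C9, and C8-C9 drops to a single bond. The product holds a five-membered ring with sulfur and nitrogen as neighbours, and its carbon-nitrogen link is drawn double.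

Back to the forecast, bond by bond. The forecaster reasoned that C3-C8 would be the tighter contact because the carbon end should be the better-overlapping terminus. It reasoned that the large soft sulfur would bond from farther away, and that S6-C9 would stay the longer of the two. For the energy, the forecaster argued that a reactive dipole and a strongly exothermic step should hold the barrier down. The same two points led it to expect a transition state looking like the separated molecules. It expected only mild bending of the dipole there and hardly any pyramidalization at the alkene carbons. The forecaster concluded that the transition state would be early.

Now the calculation, starting with what its numbers mean. Energies first: unless something else is named, an energy here is an enthalpy at ωB97M-V/def2-TZVP on geometries from B3LYP-D3(BJ)/def2-SVP in the gas phase, and a barrier is counted from the separated molecules. For the bonds and atoms, by bond order is meant the Wiberg bond order in the IAO basis, by charge the IAO charge, at B3LYP-D3(BJ)/def2-SVP.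

Take the carbon end of the saddle point. The optimised structure has C3-C8 at 2.26 Å at the transition state, and the forecast of 2.25 Å for C3-C8 is 0.01 Å shorter than the calculated value and counts as a hit.

Then the sulfur end, where the same structure has S6-C9 at 2.64 Å. The forecast of 2.55 Å for S6-C9 is 0.09 Å shorter than the calculated value and counts as a hit.

For scale, the finished ring shows C3-C8 at 1.53 Å at the product end of the path and S6-C9 at 1.85 Å.

What do the two molecules offer each other? Partner A has the HOMO of partner A at -5.8 eV at B3LYP-D3(BJ)/def2-SVP and the LUMO of partner A at -2.1 eV at B3LYP-D3(BJ)/def2-SVP. Partner B has the HOMO of partner B at -7.7 eV at B3LYP-D3(BJ)/def2-SVP and the LUMO of partner B at -0.2 eV at B3LYP-D3(BJ)/def2-SVP. Pairing them across, the gap from the HOMO of partner A to the LUMO of partner B at B3LYP-D3(BJ)/def2-SVP, 5.6 eV, and the gap from the HOMO of partner B to the LUMO of partner A at B3LYP-D3(BJ)/def2-SVP, 5.6 eV, are about the same.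

And what does it cost to bring them into the right shape? The price of the reshaping is split unevenly: the electronic distortion energy of partner A at B3LYP-D3(BJ)/def2-SVP in the gas phase, 16.1 kcal/mol, is larger than that of partner B, 7.9 kcal/mol. Set against that price stands an electronic interaction energy of -19.1 kcal/mol between the two distorted partners at the transition state at B3LYP-D3(BJ)/def2-SVP in the gas phase. The 16.1 kcal/mol of electronic energy to distort partner A, the 7.9 kcal/mol of electronic energy to distort partner B and the electronic interaction energy of -19.1 kcal/mol between them add up to the barrier of 4.9 kcal/mol in electronic energy above the separated molecules at B3LYP-D3(BJ)/def2-SVP in the gas phase.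

Now the enthalpy figure, the one to keep in these notes. The step faces a 9.5 kcal/mol barrier in enthalpy above the separated molecules at ωB97M-V/def2-TZVP//B3LYP-D3(BJ)/def2-SVP in the gas phase. The blind forecast of 13.0 kcal/mol for the barrier in enthalpy above the separated molecules at ωB97M-V/def2-TZVP//B3LYP-D3(BJ)/def2-SVP in the gas phase lies 3.5 kcal/mol over the calculated value.

Across the whole step the calculation has a reaction energy of -50.0 kcal/mol in enthalpy between the separate, relaxed molecules of the two sides at ωB97M-V/def2-TZVP//B3LYP-D3(BJ)/def2-SVP in the gas phase.

Last question: how far along is everything at the saddle point? One charge is worth writing down, the one on sulfur, where the path has a charge of -0.08 e on S6 at the reactant end of the path and a charge of 0.08 e on S6 at the transition state. The new contacts show a C3-C8 bond order of 0.28 and an S6-C9 bond order of 0.31. The old multiple bonds stand at a C3-N4 bond order of 2.13 and a C8-C9 bond order of 1.63.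

As progress, C3-C8 has made 29% of its change in bond order, and S6-C9 has made 32% of its change in bond order. At the transition state, S6-C9 and C3-C8 are about equally far along. Over the full path, along the path the bonds change in one stage. The two forming bonds have made 30% of their change in bond order on average at the transition state. The blind forecast that the transition state would be early holds: the transition state is early.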